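Notes to self on the dibromo diene rearrangement. Start from `Br[C:2](=[CH2:5])[CH2:8][CH2:9][C:7](Br)=[CH2:4]`. Each end of the chain is a vinyl bromide unit: C2 carries a bromine and the terminal methylene C5, and C7 carries a bromine and the terminal methylene C4. The two units are tied by the methylene pair C8 and C9. The bromines sit on C2 and C7 only, so none of the four carbons that trade sigma bonds bears a bromine. The product `Br[C:2]([CH2:5][CH2:4][C:7](Br)=[CH2:9])=[CH2:8]` is the same molecule with its atoms relabelled.

Bond bookkeeping from the drawings. C5-C4 forms. C8-C9 breaks. C2-C8 rises to a double bond, and so does C9-C7. C5-C2 drops to a single bond, and so does C7-C4. The six reacting atoms make a ring of six atoms at the transition state, and its shape is a chair.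

What would one say with only the drawings in hand? The forecaster reasoned that the bromine-bearing carbons would carry any radical character at the saddle point. It reasoned that bromine could spread an odd electron only weakly, so the barrier should come out somewhat under that of the unsubstituted diene. The forecaster argued that a reaction giving back its own reactant should have a symmetric profile. The forecaster concluded that the two sigma bonds would change together and that the transition state would be central. The forecaster pictured a single saddle point with no intermediate, so the path would run in one stage.

Now the path itself, reactant end onward. Conventions to remember when rereading: unless something else is named, an energy here is an electronic energy at B3LYP-D3(BJ)/def2-SVP in the gas phase, and a barrier is counted from the minimum at the reactant end of the path. Also, the charges are IAO charges and the bond orders are of Wiberg's kind, in the IAO basis.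

What to look at near the start of the stretch is the gap between the two terminal methylene carbons and the state of the central sigma bond: at 1% of the stretch of the path in which the bonds change the electronic energy at B3LYP-D3(BJ)/def2-SVP in the gas phase is 10.2 kcal/mol above the minimum at the reactant end of the path, with C5-C4 at 2.58 Å (bond order 0.06), C8-C9 at 1.58 Å (0.94).

Next stop is the top of the profile, same two bonds, same two questions. There, at 50% of that stretch the energy is 29.2 kcal/mol, with C5-C4 at 1.80 Å (bond order 0.66), C8-C9 at 1.80 Å (0.66). On its location, the transition state comes at 50% of the stretch of the path in which the bonds change. The blind forecast that the transition state would be central holds: judged by how far the bond changes have come, the transition state is central.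

How high is the climb? The path's own top corresponds to a barrier in electronic energy above the minimum at the reactant end of the path at B3LYP-D3(BJ)/def2-SVP in the gas phase that comes to 29.2 kcal/mol. The single-point refinement on the same geometry yields a barrier in electronic energy above the minimum at the reactant end of the path at ωB97M-V/def2-TZVP//B3LYP-D3(BJ)/def2-SVP in the gas phase that comes to 34.6 kcal/mol. Concerning the height, the blind forecast of 31.0 kcal/mol for the barrier in electronic energy above the minimum at the reactant end of the path at B3LYP-D3(BJ)/def2-SVP in the gas phase came out 1.8 kcal/mol too high, which counts as a hit.

Which sigma bond moves when? The markers to check are where each bond gets to the midpoint of its own change. For the new bond, C5-C4 reaches half of its change at 41% of the stretch of the path in which the bonds change. For the old one, C8-C9 reaches half of its change at 59% of that stretch. As to the sequence, the blind forecast that the two bonds would change together along the path does not hold: along the path C5-C4 changes before C8-C9.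

Last item is the overall shape of the profile between the two ends. The forecast that the path would run in one stage holds: the path runs in one stage.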